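Let us begin with what the forecaster could see, and what not. It had the two drawn structures, `CCn1c[cH:4][n:7]c1` on the left and `CCn1c[c-][nH][cH+]1` on the right, the two bonds that change, the level and the medium. It had no number of the calculation in front of it.

We can read the same drawing ourselves. The ring has five atoms, and an ethyl group sits on one of its two nitrogens. The other nitrogen is N7, and it carries no hydrogen in the reactant. Its ring neighbour C4 carries H4. In the step C4-H4 breaks and N7-H4 forms. The product is drawn with a negative formal charge on C4 and a positive formal charge elsewhere in the ring. H4, C4 and N7 make up a ring of three atoms at the transition state.

Now the reasoning. The forecaster reasoned that a neutral ring goes over into a charge-separated one, so that the product should lie well above the reactant. It reasoned that the hydrogen would have to bridge two directly bonded ring atoms. The forecaster argued that both partial bonds would therefore be stretched and bent. It thought that the lone pair on the nitrogen would overlap poorly with the breaking bond, and it expected an expensive shift on that account. The forecaster judged that the ethyl group would change the barrier only marginally. From the high-lying product the forecaster inferred that the transition state should look like the product. It expected the bond from carbon to hydrogen to be substantially broken there, and it expected the bond from nitrogen to hydrogen to be fairly short already.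

We turn to the calculation, geometry to start with. For the course of the reaction it finds that the path has a single stage. The reactant has C4-H4 at 1.09 Å at the reactant end of the path, and the hydrogen ends with N7-H4 at 1.01 Å at the product end of the path. Between them the saddle point shows lengths of 1.17 Å for N7-H4 and 1.37 Å for C4-H4 at the transition state. The calculation gives it a single imaginary frequency of 1674i cm-1.

How far have the two bonds changed at that point? A word on the bookkeeping: bond orders are Wiberg bond orders in the IAO basis and charges are IAO charges, at B3LYP-D3(BJ)/def2-SVP. The calculation gives an N7-H4 bond order of 0.49 at the transition state and a C4-H4 bond order of 0.38. Counted as progress, on average the two forming and breaking bonds stand at 58% of their change in bond order. The calculation also gives a synchronicity of 0.95 at the transition state.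

What happens to the charges on the way up? We start from C4 with a charge of -0.09 e at the reactant end of the path and H4 with a charge of 0.14 e. At the saddle point the calculation has C4 with a charge of -0.31 e at the transition state and H4 with a charge of 0.31 e. For the receiving nitrogen it gives N7 with a charge of -0.32 e at the reactant end of the path and then N7 with a charge of -0.33 e at the transition state.

Now we need energies, and the convention for them: the level is ωB97M-V/def2-TZVP//B3LYP-D3(BJ)/def2-SVP in the gas phase and the energies are given in electronic energy, unless something else is named; a barrier is counted from the minimum at the reactant end of the path. For the climb the calculation gives an 86.4 kcal/mol barrier in electronic energy above the minimum at the reactant end of the path at ωB97M-V/def2-TZVP//B3LYP-D3(BJ)/def2-SVP in the gas phase. For the whole step it gives a reaction energy of 44.8 kcal/mol in electronic energy between the minima at the two ends of the path at ωB97M-V/def2-TZVP//B3LYP-D3(BJ)/def2-SVP in the gas phase.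

That leaves the guesses, which we take one at a time. On the height: the blind forecast of 72.0 kcal/mol for the barrier in electronic energy above the minimum at the reactant end of the path at ωB97M-V/def2-TZVP//B3LYP-D3(BJ)/def2-SVP in the gas phase came out 14.4 kcal/mol too low. On the place of the saddle point along the path: the blind forecast that the transition state would be late does not hold: this is a central transition state. On the forming bond: the blind forecast of 1.28 Å for N7-H4 at the transition state came out 0.11 Å too long, which counts as a hit. On the breaking bond: the forecast of 1.38 Å for C4-H4 came out 0.01 Å too long, which counts as a hit.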